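Student: Which bonds have to change in `CC[S+:5]([CH2:3][CH3:4])[CH-:6]c1ccc(C#N)cc1>>[CH2:4]=[CH2:3].CC[S:5][CH2:6]c1ccc(C#N)cc1`, and how high is the barrier?

Tutor: Start with the bonds to be made and broken: H4-C6 forms, while H4-C4 and C3-S5 break. As drawn, from left to right, this step is an alpha',beta elimination of a free sulfonium ylide over five centres, the ylide carbon taking the beta hydrogen, giving an alkene and a sulfide. Now look at the reactant, `CC[S+:5]([CH-:6]c1ccc(C#N)cc1)[CH2:3][CH3:4]`. Its sulfur, S5, carries a formal positive charge and three carbons: C3, the first carbon of an ethyl group that stays outside the reaction's labels, and C6. C6 carries the formal negative charge, one hydrogen and a benzene ring, and that ring has a cyano group para to C6. C3 is a methylene carbon, joined to S5 and to C4. C4 is a methyl carbon, and H4 is one of its three hydrogens. In the products, C4-C3 rises to a double bond, and these two carbons make up ethene, `[CH2:4]=[CH2:3]`. The other product is the sulfide `CC[S:5][CH2:6]c1ccc(C#N)cc1`, in which C6 bears two hydrogens, the former H4 among them, and S5 bears two carbons. S5 and C6 are both neutral there.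

In the steps of this class one molecule passes through the saddle point; either barrier is a height above the reactant at its lowest located minimum; energies, harmonic frequencies and geometries are from B3LYP-D3(BJ)/def2-SVP, gas phase. No vibration is ever at rest; what all of them keep at absolute zero is the zero-point energy, and its change enters the barrier. On this step a correction of -2.7 kcal/mol links the electronic barrier, 15.8 kcal/mol, to the barrier with zero-point energy, 13.1 kcal/mol. The median of the corrections over 62 counted steps of this class is -2.2 kcal/mol; between -2.4 kcal/mol and -1.9 kcal/mol lie four of five; the step told here lies under that range. On a further step of the class take 2.2 kcal/mol off the electronic barrier and keep a margin of 0.3 kcal/mol: that held in at least four of five counted steps. Checked on this step itself: 13.6 kcal/mol from the rule, 13.1 kcal/mol from the calculation, a distance of 0.5 kcal/mol, outside the margin. With the geometries unchanged, a better level, ωB97M-V/def2-TZVP, gives this step an electronic barrier of 25.4 kcal/mol.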